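The forecaster could see the structures, the bonds that change, the level and the medium, but it could see no number of the calculation. The step as drawn is `C/[CH:7]=[CH:3]/[CH:9]=[O:5].CS[CH:2]=[CH2:4]>>CS[C@H:2]1[O:5][CH:9]=[CH:3][C@@H:7](C)[CH2:4]1`. The step drawn here, read from left to right, is a hetero-Diels-Alder reaction of a heterodiene with an alkene. Partner A is `C/[CH:7]=[CH:3]/[CH:9]=[O:5]`, which bears C3, O5, C7 and C9, and partner B is `[CH2:4]=[CH:2]SC`, which bears C2 and C4. In partner A, C7 bears the methyl group and is joined to C3, and C3 is joined to the carbonyl carbon C9, which carries O5. In partner B, C2 bears the methylthio group and C4 is the methylene end. Two bonds form, C7-C4 and O5-C2, so a six-membered ring closes through O5, C9, C3, C7, C4 and C2. C3-C9 rises to a double bond. C7-C3 drops to a single bond, C9-O5 drops to a single bond and C4-C2 drops to a single bond.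

The forecaster reasoned that partner A would be the electron-poor component and that the methylthio group would make C4 the nucleophilic end. C7 was thought to be the electrophilic end. The forecaster expected the sulfur lone pair to stabilise the positive charge building on C2 as C4 attacks C7, so C7-C4 should run strongly ahead of O5-C2. The forecaster pictured a short forming C7-C4 distance and a long forming O5-C2 distance at the transition state. The forecaster argued that loss of translational and rotational entropy would come on top of the electronic barrier. The alkene of partner A should be only mildly activated, and the methyl group on C7 should resist attack there. The forecaster concluded that the transition state would be early because the new oxygen-carbon bond would have barely begun and the framework of partner A would be only modestly distorted.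

The calculation takes up these questions in turn. What follows is free energy (harmonic, 1 atm) at M06-2X/def2-TZVP on geometries from B3LYP-D3(BJ)/def2-SVP in the gas phase, with each barrier counted from the separated molecules, wherever nothing else is named. For the step as a whole the calculation gives a reaction energy of -8.6 kcal/mol at M06-2X/def2-TZVP//B3LYP-D3(BJ)/def2-SVP in the gas phase, in free energy (harmonic, 1 atm), between the separate, relaxed molecules of the two sides. How high is the climb to the saddle point? One set of structures, the saddle point and the minima on both sides as optimised at B3LYP-D3(BJ)/def2-SVP, gives a barrier in free energy (harmonic, 1 atm) above the separated molecules in the gas phase of 26.9 kcal/mol at B3LYP-D3(BJ)/def2-SVP, 31.7 kcal/mol at M06-2X/6-311+G(d,p), 27.7 kcal/mol at PBE0-D3(BJ)/def2-TZVP, 34.9 kcal/mol at ωB97X-D/def2-TZVP and 33.0 kcal/mol at M06-2X/def2-TZVP. The blind forecast of 25.0 kcal/mol for the barrier in free energy (harmonic, 1 atm) above the separated molecules at M06-2X/def2-TZVP//B3LYP-D3(BJ)/def2-SVP in the gas phase turned out 8.0 kcal/mol too low.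

Next come the two forming bonds. The saddle point located is the endo one, and it has C7-C4 measuring 1.85 Å at the transition state. The forecast of 2.05 Å for C7-C4 turned out 0.20 Å too long. On the oxygen side the same structure has O5-C2 measuring 2.57 Å. The forecast of 2.80 Å for O5-C2 turned out 0.23 Å too long. The path ends with C7-C4 measuring 1.54 Å at the product end of the path and O5-C2 measuring 1.43 Å.

How far have the bonds come at the saddle point? Charges are IAO charges and bond orders are Wiberg bond orders in the IAO basis, at B3LYP-D3(BJ)/def2-SVP. The optimised structure has a C7-C4 bond order of 0.60 at the transition state and an O5-C2 bond order of 0.14. C7-C4 stands at 60% of its change in bond order, and O5-C2 stands at 15% of its change in bond order. On average the two forming bonds stand at 38% of their change in bond order. The vibration that carries the structure across has a single imaginary frequency of 360i cm-1, and C7-C4 makes up 87% of the stretching of the two forming bonds in the imaginary mode. The blind forecast that the transition state would be early holds: the transition state is early.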